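What can be read off the drawings before any energy is asked for? In `COc1ccc([C:5]#[N+:9][O-:7])cc1` the carbon C5 carries a para-methoxyphenyl ring and is joined through N9 to the terminal oxygen O7, with formal charges on N9 and O7. In `C[C:1]1=[CH:4]C1` the double bond C1-C4 lies inside a three-membered ring; C1 bears a methyl group and C4 a hydrogen. The bond C5-C1 forms and the bond O7-C4 forms, so a five-membered ring closes onto the surviving three-membered one in `COc1ccc([C:5]2=[N:9][O:7][C@H:4]3C[C@@:1]23C)cc1`. C5-N9 drops to a double bond, and C1-C4 drops to a single bond. At the saddle point the reacting atoms form a ring of five.

How high should the climb be? The forecaster reasoned that the aryl group steadies the dipole only slightly. It reasoned that the methyl group on C1 would cost little in so small a ring. The forecaster judged the cyclopropene to be the deciding factor, and it thought that the bending of its double bond pre-pays the pyramidalization that the saddle point demands. A small barrier was therefore expected. The forecaster argued that turning the ring alkene into a cyclopropane would add its own release to the usual gain from two new sigma bonds, so a very large release of energy was expected.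

A number needs its convention: the level is ωB97M-V/def2-TZVP//B3LYP-D3(BJ)/def2-SVP in the gas phase and the energies are given in electronic energy, unless something else is named; a barrier is counted from the separated molecules. For this saddle point the calculation gives a 12.0 kcal/mol barrier in electronic energy above the separated molecules at ωB97M-V/def2-TZVP//B3LYP-D3(BJ)/def2-SVP in the gas phase. The blind forecast of 6.0 kcal/mol for the barrier in electronic energy above the separated molecules at ωB97M-V/def2-TZVP//B3LYP-D3(BJ)/def2-SVP in the gas phase came out 6.0 kcal/mol too low. On the energy of the whole step, the blind forecast of -68.0 kcal/mol for the reaction energy in electronic energy between the separate, relaxed molecules of the two sides at ωB97M-V/def2-TZVP//B3LYP-D3(BJ)/def2-SVP in the gas phase came out 3.8 kcal/mol too high.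

What does each further kind of energy do to the same saddle point? To begin, going from electronic energy to electronic energy with zero-point energy at B3LYP-D3(BJ)/def2-SVP in the gas phase moves the barrier, counted from the separated molecules, by 0.8 kcal/mol, which counts as about the same. Next, going from electronic energy to enthalpy at B3LYP-D3(BJ)/def2-SVP in the gas phase moves the barrier, counted from the separated molecules, by 0.3 kcal/mol, which counts as about the same. The free energy is another matter: going from electronic energy to free energy (harmonic, 1 atm) at B3LYP-D3(BJ)/def2-SVP in the gas phase raises the barrier, counted from the separated molecules, by 13.3 kcal/mol. With the low modes treated separately, the computed value is a 25.9 kcal/mol barrier in free energy (low modes after Grimme, 1 atm) above the separated molecules at ωB97M-V/def2-TZVP//B3LYP-D3(BJ)/def2-SVP in the gas phase. The standard state fixes the concentration or pressure at which each species is counted, and for dissolved species the usual choice is one mole per litre. Referred to that state, one finds a 24.0 kcal/mol barrier in free energy (low modes after Grimme, 1 M) above the separated molecules at ωB97M-V/def2-TZVP//B3LYP-D3(BJ)/def2-SVP in the gas phase.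

And what do other levels say of the same geometries? Side by side, with the saddle point and the minima on both sides kept as optimised at B3LYP-D3(BJ)/def2-SVP, the barrier in electronic energy above the separated molecules in the gas phase comes to 7.9 kcal/mol at B3LYP-D3(BJ)/def2-SVP, 15.2 kcal/mol at M06-2X/def2-TZVP, 14.1 kcal/mol at ωB97X-D/def2-TZVP and 12.0 kcal/mol at ωB97M-V/def2-TZVP. Against the geometry's own level, in electronic energy in the gas phase, the change from B3LYP-D3(BJ)/def2-SVP to M06-2X/def2-TZVP//B3LYP-D3(BJ)/def2-SVP raises the barrier, counted from the separated molecules, by 7.2 kcal/mol. Likewise, in electronic energy in the gas phase, the change from B3LYP-D3(BJ)/def2-SVP to ωB97X-D/def2-TZVP//B3LYP-D3(BJ)/def2-SVP raises the barrier, counted from the separated molecules, by 6.1 kcal/mol.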